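`CC(=O)c1ccc([C@:8]2(C)[CH2:3][C:4](=O)[O:7]2)cc1`

Two bonds have to go in this step: C3-C8 breaks and O7-C4 breaks. Two others have to be made up to double bonds: C3-C4 rises to a double bond and C8-O7 rises to a double bond. All four bonds belong to one four-membered ring in the lactone `CC(=O)c1ccc([C@:8]2(C)[CH2:3][C:4](=O)[O:7]2)cc1`, whose ring carbon C8 bears a methyl group and a benzene ring with an acetyl group para to it. C8 and O7 end up as the carbonyl of a new acetyl group in `CC(=O)c1ccc(C(C)=O)cc1`, and C3 and C4 leave as the ketene `C=C=O`.

The saddle point between these two sides and the minima on both sides were optimised at B3LYP-D3(BJ)/def2-SVP in the gas phase, and every other level here is a single point on those geometries. How high is the barrier at the geometry's own level? What barrier does each of the other levels give? And how far, and in which direction, does each of them stand from the geometry's own level?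

Throughout, energies are given in electronic energy at B3LYP-D3(BJ)/def2-SVP in the gas phase, unless something else is named, and a barrier is counted from the reactant at its lowest located minimum. For the step as drawn, the calculation gives a 47.4 kcal/mol barrier in electronic energy above the reactant at its lowest located minimum at B3LYP-D3(BJ)/def2-SVP in the gas phase. Taking the levels one functional after another, and within each one basis set after another, the single points begin with a 48.5 kcal/mol barrier in electronic energy above the reactant at its lowest located minimum at B3LYP/6-31G(d)//B3LYP-D3(BJ)/def2-SVP in the gas phase. The next single point yields a 48.3 kcal/mol barrier in electronic energy above the reactant at its lowest located minimum at B3LYP/def2-SVP//B3LYP-D3(BJ)/def2-SVP in the gas phase. Then comes a 53.1 kcal/mol barrier in electronic energy above the reactant at its lowest located minimum at M06-2X/def2-TZVP//B3LYP-D3(BJ)/def2-SVP in the gas phase. The sequence continues with a 57.7 kcal/mol barrier in electronic energy above the reactant at its lowest located minimum at ωB97X-D/def2-SVP//B3LYP-D3(BJ)/def2-SVP in the gas phase. It closes with a 55.2 kcal/mol barrier in electronic energy above the reactant at its lowest located minimum at ωB97X-D/def2-TZVP//B3LYP-D3(BJ)/def2-SVP in the gas phase.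

What separates the lactone from the two products once they have moved apart? For this question the calculation has a 25.9 kcal/mol reaction energy in electronic energy between the separate, relaxed molecules of the two sides at B3LYP-D3(BJ)/def2-SVP in the gas phase. The single points, in the order used for the barriers, open with a 22.0 kcal/mol reaction energy in electronic energy between the separate, relaxed molecules of the two sides at B3LYP/6-31G(d)//B3LYP-D3(BJ)/def2-SVP in the gas phase. Next stands a 20.7 kcal/mol reaction energy in electronic energy between the separate, relaxed molecules of the two sides at B3LYP/def2-SVP//B3LYP-D3(BJ)/def2-SVP in the gas phase. After it comes a 25.5 kcal/mol reaction energy in electronic energy between the separate, relaxed molecules of the two sides at M06-2X/def2-TZVP//B3LYP-D3(BJ)/def2-SVP in the gas phase. The remaining two entries are a 31.6 kcal/mol reaction energy in electronic energy between the separate, relaxed molecules of the two sides at ωB97X-D/def2-SVP//B3LYP-D3(BJ)/def2-SVP in the gas phase and a 26.3 kcal/mol reaction energy in electronic energy between the separate, relaxed molecules of the two sides at ωB97X-D/def2-TZVP//B3LYP-D3(BJ)/def2-SVP in the gas phase.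

Now the shifts of the barrier against the geometry's own level, in the same order. In electronic energy in the gas phase, the change from B3LYP-D3(BJ)/def2-SVP to B3LYP/6-31G(d)//B3LYP-D3(BJ)/def2-SVP raises the barrier, counted from the reactant at its lowest located minimum, by 1.1 kcal/mol. What does the dispersion term do to this barrier? At B3LYP-D3(BJ)/def2-SVP, in electronic energy, the D3(BJ) dispersion term moves the barrier, counted from the reactant at its lowest located minimum, by 0.9 kcal/mol, which counts as about the same. Turning to the next level in the sequence, in electronic energy in the gas phase, the change from B3LYP-D3(BJ)/def2-SVP to M06-2X/def2-TZVP//B3LYP-D3(BJ)/def2-SVP raises the barrier, counted from the reactant at its lowest located minimum, by 5.8 kcal/mol. For the level after that, in electronic energy in the gas phase, the change from B3LYP-D3(BJ)/def2-SVP to ωB97X-D/def2-SVP//B3LYP-D3(BJ)/def2-SVP raises the barrier, counted from the reactant at its lowest located minimum, by 10.3 kcal/mol. Finally, in electronic energy in the gas phase, the change from B3LYP-D3(BJ)/def2-SVP to ωB97X-D/def2-TZVP//B3LYP-D3(BJ)/def2-SVP raises the barrier, counted from the reactant at its lowest located minimum, by 7.9 kcal/mol.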